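The question is this: for the step `FC(F)(F)[C:4]#[N+:3][O-:8].FC(F)[C:2](C(F)(F)F)=[O:1]>>FC(F)[C@@:2]1(C(F)(F)F)[O:8][N:3]=[C:4](C(F)(F)F)[O:1]1`, which bonds have to be made and broken, and how high is its barrier? As drawn, from left to right, this step is a 1,3-dipolar cycloaddition of a nitrile oxide to a carbonyl group. The bonds to be made are C4-O1 and O8-C2, and no bond is broken outright. In the nitrile oxide, C4 carries a trifluoromethyl group and is triple-bonded to N3; N3 bears the formal positive charge and is singly bonded to O8, which bears the formal negative charge. The second molecule is a ketone. Its carbonyl carbon C2 is double-bonded to O1 and carries a trifluoromethyl group and a difluoromethyl group, and the one hydrogen of the ketone sits on the carbon of the difluoromethyl group. The labels give the pairing: the carbon end of the chain, C4, takes the carbonyl oxygen O1, and the oxygen end, O8, takes the carbonyl carbon C2. Each new bond therefore joins a carbon to an oxygen. In the same step, C4-N3 drops from a triple to a double bond and O1-C2 drops to a single bond. O8 and N3 are joined by a line drawn single on both sides, and their formal charges are absent from the product. That product is a neutral ring of five atoms, closed by the two new bonds. C4 now bears O1, a double bond to N3 and its trifluoromethyl group, while C2 bears two ring oxygens and both fluorinated groups, and is drawn with one defined configuration. On geometries from B3LYP-D3(BJ)/def2-SVP throughout: electronic energies in the gas phase, with barriers from the separated molecules. This step's barrier is 6.6 kcal/mol at B3LYP-D3(BJ)/def2-SVP and 10.1 kcal/mol at B3LYP-D3(BJ)/def2-TZVP: it moves by +3.5 kcal/mol. The class's own record, 47 steps computed alike: a median move of +2.7 kcal/mol, eight of ten from +1.5 kcal/mol to +3.6 kcal/mol: this step lies inside that span. The barrier at B3LYP-D3(BJ)/def2-SVP with the class's median added came within 1.2 kcal/mol of the barrier at B3LYP-D3(BJ)/def2-TZVP in eight of ten or more of these steps: allow for as much on a next step of the class. This step's own sum, 9.3 kcal/mol, misses its barrier at B3LYP-D3(BJ)/def2-TZVP by 0.8 kcal/mol: within the allowance; with nothing added the two barriers lie 3.5 kcal/mol apart; this step is one of the 47 steps counted.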